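Which of the two orientations in which an aryl nitrile sulfide can add to propene has the lower barrier, and how do the two transition states compare?

In `Cc1cccc([C:1]#[N+:9][S-:6])c1` the atom C1 bears the aryl ring and is bonded to N9, which carries the formal positive charge. N9 is bonded to S6, the terminal atom, which carries the formal negative charge. In `C[CH:3]=[CH2:8]` the double bond joins C3, which bears the methyl group, to C8, a methylene end with no substituent. The reacting ends of the first molecule are C1 and S6, and either alkene carbon can go to either end. This gives two paths, and each product holds a five-membered ring.

One path runs `Cc1cccc([C:1]#[N+:9][S-:6])c1.C[CH:3]=[CH2:8]>>Cc1cccc([C:1]2=[N:9][S:6][C@@H:3](C)[CH2:8]2)c1`. On this substituted carbon at sulfur path, C1-C8 forms, S6-C3 forms, and C8-C3 drops to a single bond. The other path runs `Cc1cccc([C:1]#[N+:9][S-:6])c1.C[CH:3]=[CH2:8]>>Cc1cccc([C:1]2=[N:9][S:6][CH2:8][C@H:3]2C)c1`. On this substituted carbon at carbon path, C1-C3 forms, S6-C8 forms, and C3-C8 drops to a single bond. On both paths C1-N9 drops to a double bond.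

The forecaster reasoned that the methyl group on C3 would push electron density toward C8. It reasoned that the filled pi orbital of propene should therefore have its larger lobe on C8. The forecaster expected the empty orbital of the nitrile sulfide to be largest on C1. Bonding C8 to C1 and C3 to S6 should therefore suit the orbitals. The forecaster thought that the aryl group on C1 would resist the approach of the methyl-bearing C3. Sulfur was thought to be a large and soft atom whose long bond should tolerate a substituent on its partner carbon. The forecaster reasoned that both effects would point the same way, and that each of them would be small. The forecaster expected that the substituted carbon at sulfur path would have the lower barrier. The forecaster reasoned that the gap should be clear without being decisive.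

Unless something else is named, an energy here is an electronic energy at ωB97M-V/def2-TZVP on geometries from B3LYP-D3(BJ)/def2-SVP in the gas phase, and a barrier is counted from the separated molecules. On the choice between the two orientations, the blind forecast that the substituted carbon at sulfur path would have the lower barrier holds: the barrier in electronic energy above the separated molecules at ωB97M-V/def2-TZVP//B3LYP-D3(BJ)/def2-SVP in the gas phase on the substituted carbon at sulfur path, 9.8 kcal/mol, is lower than that on the substituted carbon at carbon path, 10.9 kcal/mol. The blind forecast of 2.5 kcal/mol for the gap by which the substituted carbon at sulfur path would lie below the other, both barriers taken in electronic energy above the separated molecules at ωB97M-V/def2-TZVP//B3LYP-D3(BJ)/def2-SVP in the gas phase, came out 1.4 kcal/mol too large, which counts as a hit.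

By bond order is meant the Wiberg bond order in the IAO basis, at B3LYP-D3(BJ)/def2-SVP. The next question is how far each pair of forming bonds has come at its transition state. On the substituted carbon at sulfur path the pair is C1-C8 and S6-C3. C1-C8 has covered 29% of the way to its product bond order at the transition state of the substituted carbon at sulfur path, and S6-C3 has covered 24% of the way to its product bond order. On the substituted carbon at carbon path the pair is C1-C3 and S6-C8. C1-C3 has covered 29% of the way to its product bond order at the transition state of the substituted carbon at carbon path, and S6-C8 has covered 27% of the way to its product bond order. As for the place of the saddle points along the two paths, the transition state is early in both paths.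

Now the two barriers can be set side by side. The substituted carbon at sulfur path is favoured over the substituted carbon at carbon path, of the paths computed, and the barrier in electronic energy above the separated molecules at ωB97M-V/def2-TZVP//B3LYP-D3(BJ)/def2-SVP in the gas phase of the substituted carbon at carbon path lies 1.1 kcal/mol above that of the substituted carbon at sulfur path.

How do the two transition states differ? For the overall progress of bond formation, the mean share of their change in bond order that the two forming bonds have made at the transition state of the substituted carbon at sulfur path, 27%, and that at the transition state of the substituted carbon at carbon path, 28%, are about the same. For the balance between the two forming bonds, the synchronicity at the transition state of the substituted carbon at sulfur path, 0.91, is smaller than that at the transition state of the substituted carbon at carbon path, 0.97. The two products can be compared as well: the reaction energy in electronic energy between the separate, relaxed molecules of the two sides at ωB97M-V/def2-TZVP//B3LYP-D3(BJ)/def2-SVP in the gas phase on the substituted carbon at sulfur path, -52.1 kcal/mol, and that on the substituted carbon at carbon path, -51.3 kcal/mol, are about the same. For the method behind the geometries, the barrier in electronic energy above the separated molecules at B3LYP-D3(BJ)/def2-SVP in the gas phase on the substituted carbon at carbon path, 6.5 kcal/mol, is higher than that on the substituted carbon at sulfur path, 5.2 kcal/mol.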